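Which groups sit on the reacting atoms? The reaction as drawn is `[H]/N=[CH:5]\[C:1](O)=[CH:9]/[N:8](C)O>>[H]/N=[CH:5]\[N:8](C)O.O[C:1]#[CH:9]`. C1 bears a hydroxyl group and C9 a single hydrogen; N8, on C9, bears a methyl group and a hydroxyl group; C5, on C1, bears one hydrogen and a double bond to an imine nitrogen, which carries a hydrogen of its own. In this step a carbon-nitrogen bond forms, a carbon-carbon bond breaks, a carbon-nitrogen bond breaks and a carbon-carbon double bond becomes a triple bond; the steps of its class, steps that start from one molecule, taken from a public data set and computed anew, all share this pattern of bonds between the same elements. The sorting looks at the changing bonds and at which of them share an atom, at nothing beyond in the molecule; the members hold up to 10 non-hydrogen atoms.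

What is the reactant as a whole? It is one open chain running from the imine nitrogen through C5, C1 and C9 to N8, and C1 and C9 share its carbon-carbon double bond.

Which bonds change between these atoms? N8 and C5 lie three bonds apart along the chain, and N8-C5 forms between them. C1-C5 breaks, N8-C9 breaks, and C1-C9 rises to a triple bond. At the saddle point C1, C5, C9 and N8 form a ring of four atoms.

What is new in the products? One molecule becomes two. In `[H]/N=[CH:5]\[N:8](C)O`, C5 bears N8 in place of C1 and stands between two nitrogens. In `[CH:9]#[C:1]O`, C1 and C9 share the triple bond, with the hydroxyl group on C1 and the hydrogen on C9.

Counted from the minimum at the reactant end of the path: electronic energies, gas phase, geometries from B3LYP-D3(BJ)/def2-SVP throughout. 88.4 kcal/mol at M06-2X/def2-TZVP, 87.0 kcal/mol at ωB97M-V/def2-TZVP: this step's barrier moves by -1.4 kcal/mol between the two. Among the 56 steps of its class computed alike the median move is -1.4 kcal/mol; between -2.4 kcal/mol and -0.4 kcal/mol lie eight of ten: this step lies inside that span. What carries over to a next step computed alike is the barrier at M06-2X/def2-TZVP plus the class's median, with an allowance of 1.0 kcal/mol, as an estimate of the barrier at ωB97M-V/def2-TZVP: the sum lay that near in eight of ten or more of the steps counted. This step's own barriers, 88.4 kcal/mol at M06-2X/def2-TZVP and 87.0 kcal/mol at ωB97M-V/def2-TZVP, differ by 1.4 kcal/mol; adding the median gives 87.0 kcal/mol and leaves 0.0 kcal/mol: within the allowance. This step belongs to the 56 steps counted.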